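What changes, atom by atom, in this step: `COC(=O)O[C:5]1=[CH:9][CH2:8]N(C)[CH2:1]1>>COC(=O)O[c:5]1[cH:9][cH:8]n(C)[cH:1]1.[H][H]`?

Start with what is drawn at the reacting carbons. C8 and C1 are the two ring carbons bonded to the nitrogen, and that nitrogen carries a methyl group. C8 holds H8 and one further hydrogen, and its other carbon neighbour is C9. C1 holds H1 and one further hydrogen, and its other carbon neighbour is C5. C5 bears no hydrogen; it carries the methyl carbonate group through an oxygen atom and is double-bonded to C9, which holds one hydrogen.

The step drawn here, read from left to right, is a loss of dihydrogen from a five-membered ring (a 1,4-elimination across the ring).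

The left side is a single molecule, a dihydropyrrole ring with the methyl carbonate group on its carbon-carbon double bond. The right side has two molecules. One is a pyrrole with the methyl group on its nitrogen and the methyl carbonate group on C5; the other is dihydrogen. The new bond is H8-H1, between the two hydrogens that leave the ring. H8-C8 breaks, and C1-H1 breaks. Written with alternating bonds, the product ring shows these changes: C9-C5 drops to a single bond, C8-C9 rises to a double bond, and C5-C1 rises to a double bond. C8 and C1 each end with one hydrogen.

The comparison is of electronic energies in the gas phase; by reaction energy is meant the difference between the separate, relaxed molecules of the two sides; both levels are run on one set of geometries, from B3LYP-D3(BJ)/def2-SVP. At B3LYP/def2-SVP this step's reaction energy is 4.6 kcal/mol; at B3LYP-D3(BJ)/def2-SVP it is 6.2 kcal/mol, a shift of +1.6 kcal/mol. Among the 210 steps counted for this class, the shift has its median at +1.7 kcal/mol; +1.4 kcal/mol to +2.1 kcal/mol holds eight of ten; this step, one of those counted, lies inside that span. For a further step in this class, its reaction energy at B3LYP/def2-SVP plus 1.7 kcal/mol stands for the one at B3LYP-D3(BJ)/def2-SVP, with a margin of 0.4 kcal/mol, as far as that span reaches from the median; what the margin covers is the shift's spread among the counted steps, not the error of either level. On this step: 4.6 kcal/mol plus 1.7 kcal/mol gives 6.3 kcal/mol; the value computed at B3LYP-D3(BJ)/def2-SVP is 6.2 kcal/mol, a gap of 0.1 kcal/mol, inside the margin.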